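The question is which bonds change when this sulfine meets this alkyne, and how high the computed barrier of the step stands. As drawn, `COC/[C:3](C)=[S+:6]/[O-:5].c1coc([C:2]#[CH:8])n1>>COC[C@:3]1(C)[S:6][O:5][CH:8]=[C:2]1c1ncco1` puts a methyl group and a methoxymethyl group on C3 of the sulfine and an oxazole ring on C2 of the alkyne, attached through the ring carbon between its oxygen and its nitrogen; C8 is the terminal alkyne carbon and bears a hydrogen. As drawn, from left to right, this step is a 1,3-dipolar cycloaddition of a sulfine (a thiocarbonyl oxide) to an alkyne. This sulfine has two forms, and this step starts from the one with the larger group on carbon across from the oxygen; its barrier and reaction energy count from that form alone. In the sulfine, C3 is double-bonded to S6, which bears a formal positive charge, and S6 is single-bonded to O5, which bears a formal negative charge. In the alkyne, C2 and C8 share a triple bond. Two bonds form: C3-C2 joins the sulfine carbon to the alkyne carbon that bears the oxazole ring, and O5-C8 joins the oxygen to the terminal alkyne carbon. C3-S6 drops to a single bond, and C2-C8 becomes a double bond. The formal charges on S6 and O5 are gone in the product, a five-membered ring of C3, S6, O5, C8 and C2. C3 there carries four different groups, and the product is drawn as one configuration at that centre. The structures are the gas-phase ones throughout, and a solvent model is laid on them in single-point calculations; one level serves throughout, B3LYP-D3(BJ)/def2-SVP, and the energies are electronic; every barrier is taken from the separated molecules. This step's barrier stands at 7.7 kcal/mol in the gas phase and at 10.4 kcal/mol in a conductor-like polarizable continuum model of toluene; the shift with the change of medium is +2.7 kcal/mol. Looking at all 695 counted steps of this class, the median of the shifts is +1.7 kcal/mol, and +0.9 kcal/mol to +2.3 kcal/mol is the span of eight in ten; this step is one of the counted; it lies above that span. If a further step of this class is in question, its barrier in the gas phase plus 1.7 kcal/mol stands for the one in the conductor-like model of toluene; the margin on that is 0.8 kcal/mol, the span's greatest distance from the median; that margin is on the change of medium alone. Taking this step as the case, 7.7 kcal/mol plus 1.7 kcal/mol is 9.4 kcal/mol; the barrier computed in the conductor-like model of toluene is 10.4 kcal/mol; the two lie 1.0 kcal/mol apart, outside the margin; the barrier in the gas phase, left as it is, lies 2.7 kcal/mol from the value computed in the conductor-like model of toluene. Oxidised sulfur needs a larger basis than def2-SVP. With the geometries unchanged, a better level, ωB97M-V/def2-TZVP, gives this step a gas-phase barrier of 19.2 kcal/mol.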